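`C[CH:1](C)[N+:3](N)(CN)[O-:5]`

Two bonds have to change, and it pays to name them at the outset: C1-O5 forms and C1-N3 breaks. The starting structure is `C[CH:1](C)[N+:3](N)(CN)[O-:5]`, in which N3 bears a formal positive charge and O5 a formal negative one. N3 holds four partners: the isopropyl carbon C1, an amino group, an aminomethyl group and O5 itself. The product is `C[CH:1](C)[O:5][N:3](N)CN`. There C1 is bonded to O5, O5 is still bonded to N3, and neither atom bears a formal charge. As drawn, the isopropyl group moves from the nitrogen to the neighbouring oxygen, while the nitrogen-oxygen link stays in place on both sides.

That much can be read off the drawings. What cannot be read off them has to be asked. Is there one stage on the way or several? Where along the bond changes does the transition state lie? How far has each of the two bonds come at a given point? And how high is the climb?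

Words have to be fixed if any of this is to be answered with numbers. For the bonds, bond orders are Wiberg bond orders in the IAO basis and charges are IAO charges. For the energies, the level is B3LYP-D3(BJ)/def2-SVP in the gas phase and the energies are given in electronic energy, unless something else is named; a barrier is counted from the minimum at the reactant end of the path.

Start with the shape of the path, which decides how many saddle points there are to look for. In the calculation, the path has a single stage.

Now walk along it from the reactant end. The thing to watch is the triangle of C1, N3 and O5: how long is the link from C1 to the nitrogen, how close has C1 come to the oxygen, and what has been paid in energy? At a point on the way up, 25% into the stretch of the path in which the bonds change, the electronic energy at B3LYP-D3(BJ)/def2-SVP in the gas phase stands at 58.7 kcal/mol above the minimum at the reactant end of the path; C1-O5 is 2.03 Å long (bond order 0.19), C1-N3 is 1.87 Å long (0.55).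

Where is the top from here? The computed path has its answer: the transition state comes at 36% of the stretch of the path in which the bonds change. A place on the path is one measure; the bonds themselves are another, and judged by how far the bond changes have come, the transition state is central.

A sceptic asks next for each bond on its own. For the bond to the nitrogen, C1-N3 is half changed at 33% of the stretch of the path in which the bonds change. For the bond to the oxygen, C1-O5 is half changed at 47% of that stretch.

Beyond the top the same three atoms are worth a second look. What is left between C1 and N3, and what does the contact of C1 with O5 amount to by now? On the product side, 76% into the stretch of the path in which the bonds change, the electronic energy at B3LYP-D3(BJ)/def2-SVP in the gas phase stands at 41.6 kcal/mol above the minimum at the reactant end of the path; C1-O5 is 1.77 Å long (bond order 0.78), C1-N3 is 2.07 Å long (0.07).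

The remaining question is the height of the climb itself. The saddle point stands for a barrier of 60.9 kcal/mol in electronic energy above the minimum at the reactant end of the path at B3LYP-D3(BJ)/def2-SVP in the gas phase. Does that figure depend on the method that produced the geometry? A single-point check on the same structures yields a barrier of 62.0 kcal/mol in electronic energy above the minimum at the reactant end of the path at ωB97M-V/def2-TZVP//B3LYP-D3(BJ)/def2-SVP in the gas phase.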